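`[Ru:5]<-1(=[CH:6]C)(<-[C]2N(c3c(C)cccc3C)C=CN2c2c(C)cccc2C)([Cl:4])([Cl:3])<-[CH:2](=[CH2:1]1)CO[C@@H]1C=CC(=O)[C@H](O1)CO>>[Ru:5]1(<-[C]2N(c3c(cccc3C)C)C=CN2c2c(C)cccc2C)([Cl:3])([Cl:4])[C@H:6](C)[CH2:1][C@H:2]1CO[C@H]1O[C@H](CO)C(C=C1)=O`

Begin at the hydroxymethyl arm at the far end of the drawing. It hangs from a ring of carbons with one oxygen in it. Next to the carbon carrying that arm stands a ketone, and the ketone leads to a ring alkene. The ring carbon that carries two oxygens reaches out through an ether oxygen to a methylene. That methylene sits on C2, and C2 joins the terminal carbon C1 in an alkene held side-on by Ru5. An arrow marks a ligand atom that lends electrons to the metal, and neighbouring carbons with arrows are held side-on as one unit. Ru5 also holds C6 by a double bond, and C6 carries a methyl group. The ligands of Ru5 at the start include a dixylyl imidazolylidene carbene and two chloride ligands. The step is the closure of a four-membered ring from a ruthenium carbene and a bound alkene. As drawn, C6-C1 forms; the side-on hold of the alkene gives way to a bond from C2 to Ru5. In the end drawing, C6 keeps its methyl group and C2 keeps its tether. The ketone and the ring alkene stay as they were, far down the tether from the metal. The four atoms to watch are Ru5, C6, C1 and C2.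

The origin of both geometries and energies is a neural network potential named OrbMol v2. Every figure in this note comes from that one treatment. OrbMol v2 aims to copy ωB97M-V/def2-TZVPD, and a small network trained at this level on like steps corrected geometries and energies alike. All three points were computed with paired spins, as a singlet.

The drawing leaves several things open. How far apart do C6 and C1 stand at the top of the barrier? Does C1 leave the metal once the ring has formed? Do the chlorides hold their places across the metal? How tall is the barrier, and which way does the energy run?

Take the old double bonds first. In the starting form C2-C1 is 1.36 Å, at the top of the barrier 1.40 Å, in the final form 1.56 Å. In the starting form Ru5-C6 is 1.82 Å, at the top of the barrier 1.84 Å, in the final form 1.94 Å. Then come the new contacts. C6-C1 is 2.15 Å at the top of the barrier and 1.60 Å in the final form. Ru5-C2 is 2.13 Å at the top of the barrier and 1.96 Å in the final form. Ru5-C1 is 2.28 Å at the top of the barrier and 2.20 Å in the final form. At the end C1 touches Ru5, though the drawing shows no bond. Last comes the frame around the metal. The angle C6-Ru5-C2 reads 98° at the top of the barrier, against 109° in the starting form and 89° in the final form. The angle Cl3-Ru5-Cl4 runs from 177° in the starting form to 178° at the top of the barrier and to 178° in the final form.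

Values are gas-phase electronic energy, counted from the starting minimum. The step has an activation barrier of 1.2 kcal/mol. The path was traced from a single initial conformer. The final form faces an activation barrier of 5.2 kcal/mol for the way back. The end lies 4.0 kcal/mol below the start. In one direction, forward or back, the barrier lies near the method's error. Zero-point energy is left out of the electronic energies. Only this step of the cycle was computed.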